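`NN/[N:5]=[CH:3]/O`

A: Two bonds are at stake. C3-H3 breaks and N5-H3 forms. The hydrogen H3 leaves the carbon C3 and ends on its neighbour, the nitrogen N5.

B: Show me both ends of the path.

A: The reactant is `NN/[N:5]=[CH:3]/O`. C3 is drawn with a double bond to N5, it bears a hydroxyl group and it holds H3. N5 carries the chain of two further nitrogen atoms. The product is `[H]/[O+]=[C-:3]\[NH:5]NN`.

B: So in the product drawing C3 has a formal negative charge, the oxygen a formal positive one, the link between C3 and the oxygen is now drawn double, and the link between C3 and N5 is drawn single. The two atoms that exchange H3 are directly bonded to each other. Where do the geometries come from?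

A: The saddle point and the minima on both sides of it were optimised at B3LYP-D3(BJ)/def2-SVP in the gas phase. Every other level is a single point on those same structures.

B: Then my questions are these. How high is the climb for this hydrogen shift at the geometry's own level? What does each further level make of it? What of the energy of the product end? And which convention applies?

A: The convention comes ahead of any energy: unless something else is named, an energy here is an electronic energy at B3LYP-D3(BJ)/def2-SVP in the gas phase, and a barrier is counted from the minimum at the reactant end of the path.

B: Good. Now the barriers, level by level.

A: For the transfer of H3, with the saddle point and the minima on both sides kept as optimised at B3LYP-D3(BJ)/def2-SVP, the barrier in electronic energy above the minimum at the reactant end of the path in the gas phase comes to 74.6 kcal/mol at B3LYP-D3(BJ)/def2-SVP, 74.6 kcal/mol at B3LYP/def2-SVP, 73.2 kcal/mol at M06-2X/def2-TZVP and 71.3 kcal/mol at ωB97M-V/def2-TZVP.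

B: And the reaction energies, in the same order of levels?

A: The geometry's own level yields a reaction energy of 28.3 kcal/mol in electronic energy between the minima at the two ends of the path at B3LYP-D3(BJ)/def2-SVP in the gas phase. Next stands a reaction energy of 28.5 kcal/mol in electronic energy between the minima at the two ends of the path at B3LYP/def2-SVP//B3LYP-D3(BJ)/def2-SVP in the gas phase. The third level returns a reaction energy of 26.7 kcal/mol in electronic energy between the minima at the two ends of the path at M06-2X/def2-TZVP//B3LYP-D3(BJ)/def2-SVP in the gas phase. The fourth comes out with a reaction energy of 25.2 kcal/mol in electronic energy between the minima at the two ends of the path at ωB97M-V/def2-TZVP//B3LYP-D3(BJ)/def2-SVP in the gas phase.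

B: Now set each barrier against that of the geometry's own level. Which way, and by how much?

A: Begin with the level nearest in name: in electronic energy in the gas phase, the change from B3LYP-D3(BJ)/def2-SVP to B3LYP/def2-SVP//B3LYP-D3(BJ)/def2-SVP moves the barrier, counted from the minimum at the reactant end of the path, by 0.0 kcal/mol, which counts as about the same.

B: The next one?

A: There, in electronic energy in the gas phase, the change from B3LYP-D3(BJ)/def2-SVP to M06-2X/def2-TZVP//B3LYP-D3(BJ)/def2-SVP lowers the barrier, counted from the minimum at the reactant end of the path, by 1.5 kcal/mol.

B: And the remaining level?

A: For that one, in electronic energy in the gas phase, the change from B3LYP-D3(BJ)/def2-SVP to ωB97M-V/def2-TZVP//B3LYP-D3(BJ)/def2-SVP lowers the barrier, counted from the minimum at the reactant end of the path, by 3.4 kcal/mol.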